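Notes for later, on one hydrogen shift. The forecaster thought of a closed cyclic array of atoms when it saw `C[C:1](=[O:8])/[C:9](Oc1ccccc1)=[C:4](/C)[CH3:7]>>C/[C:1]([OH:8])=[C:9](\Oc1ccccc1)[C:4](C)=[CH2:7]`. 

The step drawn here, read from left to right, is a [1,5] sigmatropic shift of hydrogen from a methyl group, cis to the carbonyl group, to the oxygen of an enone or enal, giving a dienol.

Read the drawing slowly. C1 is the carbonyl carbon, double-bonded to O8, and it carries a methyl group. C1 is joined to C9. C9 carries the phenoxy group and is double-bonded to C4. C4 carries two methyl groups, and one of them is C7, with H7 among its hydrogens. So H7, C7, C4, C9, C1 and O8 form one chain of bonds, from the migrating hydrogen to the oxygen. H7-C7 breaks and H7-O8 forms. In the same step C7-C4 rises to a double bond and C4-C9 drops to a single bond. C9-C1 rises to a double bond and C1-O8 drops to a single bond. The phenyl ring of the phenoxy group stays as drawn.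

The forecaster reasoned that this reorganization would be concerted and pericyclic. The forecaster reasoned that H7 would have to bridge C7 and O8 across a long gap in the planar reactant. It reasoned that the chain would have to fold for that. It thought that H7 would be only partly bonded at both ends. The phenoxy group on C9 was thought to push the barrier up and not down. The forecaster expected a barrier above that of an acid-catalysed tautomerization, and it guessed one definite value.

The forecaster assumed the dienol to be less stable than the ketone. That should shift the transition state toward the product side. It reasoned that H7 should still stay close to midway between C7 and O8. It guessed a stretched H7-C7 and a partly formed H7-O8, each with a length of its own. The forecaster concluded that the transition state should be central.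

Now the calculation, and the height of the step comes first. What follows is electronic energy at ωB97X-D/def2-SVP on geometries from B3LYP-D3(BJ)/def2-SVP in the gas phase, with each barrier counted from the reactant at its lowest located minimum, wherever nothing else is named. From the reactant to the saddle point the calculation gives a 31.4 kcal/mol barrier at ωB97X-D/def2-SVP//B3LYP-D3(BJ)/def2-SVP in the gas phase, in electronic energy, above the reactant at its lowest located minimum. The blind forecast of 40.0 kcal/mol for the barrier in electronic energy above the reactant at its lowest located minimum at ωB97X-D/def2-SVP//B3LYP-D3(BJ)/def2-SVP in the gas phase proved 8.6 kcal/mol too high. The step closes on the dienol, with a 13.8 kcal/mol reaction energy at ωB97X-D/def2-SVP//B3LYP-D3(BJ)/def2-SVP in the gas phase, in electronic energy, between the reactant and the product, each at its lowest located minimum.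

Next, what the atoms do at the saddle point. The charges are IAO charges and the bond orders are of Wiberg's kind, in the IAO basis, at B3LYP-D3(BJ)/def2-SVP. The path has a single stage, and the transition state has a single imaginary frequency of 1758i cm-1. Of the stretching of the two forming and breaking bonds in the imaginary mode, H7-C7 makes up 47%. Of the stretching of the two forming and breaking bonds in the imaginary mode, H7-O8 makes up 53%.

How long are the two bonds at H7? Start on the carbon side. The optimised structures have H7-C7 at 1.10 Å at the reactant end of the path and H7-C7 at 1.41 Å at the transition state. The forecast of 1.38 Å for H7-C7 proved 0.03 Å too short, which counts as a hit. Now the oxygen side, where the path closes with H7-O8 at 0.97 Å at the product end of the path and the saddle point has H7-O8 at 1.23 Å at the transition state. The forecast of 1.28 Å for H7-O8 proved 0.05 Å too long, which counts as a hit.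

Bond orders next, all taken at the saddle point. The two bonds at H7 come out with H7-C7 with a bond order of 0.42 and H7-O8 with a bond order of 0.43. Along the chain the calculation has C7-C4 with a bond order of 1.36 and C4-C9 with a bond order of 1.34. Toward the oxygen stand C9-C1 with a bond order of 1.33 and C1-O8 with a bond order of 1.40.

Then the charges on the three atoms of the transfer, each at both points. The migrating hydrogen has 0.16 e on H7 at the reactant end of the path against 0.27 e on H7 at the transition state. Its carbon has -0.39 e on C7 at the reactant end of the path against -0.46 e on C7 at the transition state. The oxygen has -0.42 e on O8 at the reactant end of the path against -0.43 e on O8 at the transition state.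

How far have the bonds come? H7-C7 stands at 57% of its change in bond order, and H7-O8 stands at 53% of its change in bond order. The two forming and breaking bonds have made 55% of their change in bond order on average. At the transition state, H7-C7 and H7-O8 are about equally far along. As for the look of the saddle point, the blind forecast that the transition state would be central holds: the transition state is central.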